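`C[N:3](C)[CH2:7][NH:8][CH:1](C)C`

The ring in which the bonds change at the saddle point holds four atoms, C1, N3, C7 and N8, in the step `C[N:3](C)[CH2:7][NH:8][CH:1](C)C>>C[N:3](C)[CH:1](C)C.[NH:8]=[CH2:7]`. This step is classed by the bonds that change in it: a carbon-nitrogen bond forms, two carbon-nitrogen bonds break and a carbon-nitrogen single bond becomes a double bond; the other members are steps that start from one molecule, taken from a public data set and computed anew, that share this pattern. For the class it counts which bonds change and which of them share an atom, nothing else in the molecule; no member has more than 10 non-hydrogen atoms.

The reactant is a diamine with a single methylene carbon, C7, standing between its two nitrogens. N3 is a tertiary amine nitrogen that bears two methyl groups and C7. N8 is a secondary amine nitrogen that bears one hydrogen, C7 and C1. C1 is the central carbon of an isopropyl group and bears one hydrogen and two methyl groups. In the drawn reactant, the two nitrogens are linked through C7 alone, and C1 is bonded to N8 and to no other nitrogen. All three structures are neutral, with no formal charge on any atom.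

In the same step, C1-N8 breaks, C7-N3 breaks, C1-N3 forms and C7-N8 rises to a double bond. The isopropyl group therefore ends on the other nitrogen, and the single step yields two molecules. In `C[CH:1](C)[N:3](C)C`, a tertiary amine, N3 bears two methyl groups and the isopropyl group through C1. In `[CH2:7]=[NH:8]`, an imine, C7 bears two hydrogens and N8 bears one.

The two barriers are taken from the minimum at the reactant end of the path; one level serves throughout, B3LYP-D3(BJ)/def2-SVP, for geometries and harmonic frequencies too; free energies are for an ideal gas at 1 atm, 298.15 K; in this class one molecule passes through the saddle point. Three terms lead from the electronic barrier to the free energy of activation: zero-point energy, thermal enthalpy, and minus the temperature times the entropy, each as a change. -2.0 kcal/mol: that is the correction of this step, whose barrier is 83.1 kcal/mol in electronic energy and 81.1 kcal/mol in free energy. Among 156 steps of this class the correction runs from -3.6 kcal/mol to -0.6 kcal/mol in four cases of five, with -1.9 kcal/mol as its median; the step told here lies inside that range. With 1.9 kcal/mol taken off, the electronic barrier met the barrier in free energy within 1.7 kcal/mol in at least four of five counted steps; the same serves for a further step of the class. The rule's answer for this step is 81.2 kcal/mol, the calculated barrier 81.1 kcal/mol; they part by 0.1 kcal/mol: inside the margin.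

How often such an estimate holds was counted on some computed cases of the class; for further cases it may hold less often.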